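`[H]/N=[CH:5]/[CH2:9][C:3](C)(C)[CH:8]=O`

Let us start with the bonds. C3-C8 breaks and C9-C5 breaks, while C8-C5 forms. The remaining link, C3-C9, rises to a double bond. On the board the reactant is `[H]/N=[CH:5]/[CH2:9][C:3](C)(C)[CH:8]=O`. C3 is the quaternary carbon: it carries two methyl groups, the aldehyde carbon C8 and the methylene C9. C9 in turn holds the imine carbon C5. So the chain runs C5, C9, C3, C8, and the two outer carbons of that chain are the ones that have to find each other.

What comes out? C3 and C9 leave as the alkene `C[C:3](C)=[CH2:9]`, and C5 and C8, now joined, leave as `[H]/N=[CH:5]/[CH:8]=O`, which keeps the imine and the aldehyde group side by side. One molecule becomes two.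

At the saddle point the reacting atoms C5, C9, C3 and C8 form a ring of four atoms. We write the whole step as `[H]/N=[CH:5]/[CH2:9][C:3](C)(C)[CH:8]=O>>C[C:3](C)=[CH2:9].[H]/N=[CH:5]/[CH:8]=O`.

Now to the energies, and we need a convention before any number goes on the board: the level is B3LYP-D3(BJ)/def2-SVP in the gas phase and the energies are given in electronic energy, unless something else is named; a barrier is counted from the minimum at the reactant end of the path. The saddle point and the minima on both sides were optimised there; the other levels are single points on those same geometries.

Our questions are plain ones. How high is the climb to this saddle point? What does each of the other levels make of it? And what does the dispersion term contribute?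

For the climb, with the saddle point and the minima on both sides kept as optimised at B3LYP-D3(BJ)/def2-SVP, the barrier in electronic energy above the minimum at the reactant end of the path in the gas phase comes to 83.0 kcal/mol at B3LYP-D3(BJ)/def2-SVP, 82.5 kcal/mol at B3LYP/def2-SVP and 83.8 kcal/mol at M06-2X/def2-TZVP.

Next we ask what the two ends of the path differ by. At the geometry's own level we find a 19.1 kcal/mol reaction energy in electronic energy between the minima at the two ends of the path at B3LYP-D3(BJ)/def2-SVP in the gas phase. The second level on our list yields a 17.3 kcal/mol reaction energy in electronic energy between the minima at the two ends of the path at B3LYP/def2-SVP//B3LYP-D3(BJ)/def2-SVP in the gas phase. The third level on our list returns a 20.4 kcal/mol reaction energy in electronic energy between the minima at the two ends of the path at M06-2X/def2-TZVP//B3LYP-D3(BJ)/def2-SVP in the gas phase.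

Now the shifts, taken against the geometry's own level. As for dispersion, at B3LYP-D3(BJ)/def2-SVP, in electronic energy, the D3(BJ) dispersion term moves the barrier, counted from the minimum at the reactant end of the path, by 0.5 kcal/mol, which counts as about the same. And for the last level, in electronic energy in the gas phase, the change from B3LYP-D3(BJ)/def2-SVP to M06-2X/def2-TZVP//B3LYP-D3(BJ)/def2-SVP moves the barrier, counted from the minimum at the reactant end of the path, by 0.8 kcal/mol, which counts as about the same.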